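Three bonds have to be made or broken in `C[C:3](C)=[O+:1][O-:4].CCC(C)(C)[SH:9]>>CCC(C)(C)[S:9][C:3](C)(C)[O:1][OH:4]`: C3-S9, O4-H9 and S9-H9.

As drawn, from left to right, this step is an addition of the S-H bond of a single thiol molecule across a carbonyl oxide, computed in the gas phase.

What are the two molecules on the left? The carbonyl oxide is `C[C:3](C)=[O+:1][O-:4]`, a chain of three heavy atoms, C3, O1 and O4, with a double bond between C3 and O1. O1 bears a formal positive charge and O4 a formal negative charge. The thiol is `CCC(C)(C)[SH:9]`, with H9 on S9.

What sits at the reacting atoms? C3 bears two methyl groups and no hydrogen. S9 is bonded to a tertiary carbon, which carries two methyl groups and an ethyl group. O4 is the end of the chain and bears no hydrogen.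

What stands on the right? A single molecule, `CCC(C)(C)[S:9][C:3](C)(C)[O:1][OH:4]`.

Which bonds are new there, and which are gone? C3-S9 forms, between the carbon of the carbonyl oxide and the sulfur of the thiol. O4-H9 forms, and the oxygen end of the chain now carries the hydrogen that the thiol held at S9. S9-H9 breaks. C3-O1 drops to a single bond. C3 has four single bonds on the product side, and S9 has two. The formal charges on O1 and O4 are absent from the product.

Both reaction energies are taken between the separate, relaxed molecules of the two sides, the reactant side's energy being taken off the product side's; geometries, harmonic frequencies and energies are all computed at B3LYP-D3(BJ)/def2-SVP in the gas phase; the class is one in which two molecules become one; free energies are for ideal gases at 298.15 K, each species at 1 atm; the entropy term of a correction is minus that temperature times the change of entropy, so a loss of entropy gives it a plus sign. In electronic energy the reaction energy is -37.3 kcal/mol, in free energy -19.8 kcal/mol: this step's correction comes to +17.5 kcal/mol. By itself the entropy term is +13.5 kcal/mol: of two molecules' translation and rotation only one molecule's is left in the product; beside the entropy term stands +4.0 kcal/mol of zero-point energy and thermal enthalpy. Leaving the class aside and counting all 30,148 computed steps in which two molecules become one, none larger than 28 non-hydrogen atoms, +18.1 kcal/mol is the median correction, and from +16.0 kcal/mol to +19.8 kcal/mol lie four in five; where no class is known, the rule by the count of molecules serves: add 18.1 kcal/mol to the electronic reaction energy and keep a margin of 2.1 kcal/mol. The margin is too narrow for some kinds of joining, though, whose correction is only about 15 kcal/mol. In this one class 92 steps are counted: median correction +17.8 kcal/mol, four fifths of them between +17.0 kcal/mol and +19.1 kcal/mol; this step's own correction lies inside that range. To estimate the reaction energy in free energy of a further step of this class, add 17.8 kcal/mol to its electronic reaction energy and allow a margin of 1.3 kcal/mol (how far that range reaches from its median: at least four in five of the counted steps stay within that margin); a margin here is on the correction alone, not on the reaction energy's own accuracy. The rule by the count of molecules, worked on this step, gives -19.2 kcal/mol where the calculation has -19.8 kcal/mol: 0.6 kcal/mol apart, inside that rule's margin of 2.1 kcal/mol. By the class's median, -37.3 kcal/mol plus 17.8 kcal/mol, the estimate for this step is -19.5 kcal/mol: a gap of 0.3 kcal/mol to the computed -19.8 kcal/mol, inside the class's margin of 1.3 kcal/mol; the nearer estimate is the class's.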